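Start at the reacting atoms in `[N-:9]=[N+:6]=[O:8].Clc1ccccc1C[C:7]#[CH:2]>>Clc1ccccc1C[c:7]1[n:9][n:6][o:8][cH:2]1`: C7, the inner alkyne carbon, carries a methylene group, and that methylene links it to a benzene ring with a chlorine on the neighbouring ring carbon; C2, the alkyne's terminal carbon, carries one hydrogen. The step drawn here, read from left to right, is a 1,3-dipolar cycloaddition of nitrous oxide to an alkyne. Nitrous oxide, `[N-:9]=[N+:6]=[O:8]`, is a chain of three atoms: N9 at one end with the formal negative charge, N6 in the middle with the formal positive charge, and O8 at the other end, uncharged, with both links drawn double. The alkyne, `Clc1ccccc1C[C:7]#[CH:2]`, has C7 and C2 joined by a triple bond. Two bonds form, O8-C2 and N9-C7, which pair the oxygen end of the chain with the terminal carbon and the nitrogen end with the inner carbon. They close the five-membered ring of the product, `Clc1ccccc1C[c:7]1[n:9][n:6][o:8][cH:2]1`, which runs C7, N9, N6, O8, C2 and back to C7. That ring is drawn with no formal charge, and O8-N6, N6-N9 and C2-C7 are each ring bonds in it. One level serves throughout, B3LYP-D3(BJ)/def2-SVP, and the energies are electronic; a barrier is counted from the separated molecules; the structures are the gas-phase ones throughout, and a solvent model is laid on them in single-point calculations. This step's barrier stands at 23.9 kcal/mol in the gas phase and at 25.0 kcal/mol in a conductor-like polarizable continuum model of acetonitrile: a change of +1.1 kcal/mol. Taking the 99 counted steps of the class together, the shift of the barrier has +1.7 kcal/mol as its median and +1.3 kcal/mol to +2.3 kcal/mol as the span of eight in ten; this step, itself counted, lies below that span. For a further step that belongs to this class, add 1.7 kcal/mol to its barrier in the gas phase to estimate the one in the conductor-like model of acetonitrile; the margin on that is 0.6 kcal/mol, the farthest that the span runs from its median; the margin takes up the spread of the shift: how near a continuum model comes to a real solvent is another matter. For the step at hand, 23.9 kcal/mol plus 1.7 kcal/mol gives 25.6 kcal/mol, beside 25.0 kcal/mol computed in the conductor-like model of acetonitrile, so that 0.6 kcal/mol lies between the two, inside the margin; with nothing added the gap would be 1.1 kcal/mol; a step past the span's end nearer the median may still be inside the margin, which goes by the longer side.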